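Student: Take `C[O:3][C:5](C)(C)[CH2:7][NH2:6]>>C[O:3][CH2:7][C:5](C)(C)[NH2:6]`: which bonds change in this step, how far does its barrier depend on the kind of calculation, and what should I allow for on a next step of the same sort?

Tutor: The bonds to make and break come straight off the labels: C5-N6 forms, C7-O3 forms, C5-O3 breaks and C7-N6 breaks. The class of this step gathers steps that start from one molecule, drawn from two public data sets and recomputed alike, in each of which, as here, a carbon-nitrogen bond forms, a carbon-oxygen bond forms, a carbon-nitrogen bond breaks and a carbon-oxygen bond breaks. The sorting looks at the changing bonds and at which of them share an atom, at nothing beyond in the molecule; the members hold up to 10 non-hydrogen atoms.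

Now look at the reactant, a primary amine and a methyl ether on one short carbon chain. C5 carries two methyl groups, the ether oxygen O3 and the methylene carbon C7, and it bears no hydrogen. O3 links C5 to a methyl group. C7 carries two hydrogens and the amino nitrogen N6, which has two hydrogens of its own. N6 stands two bonds away from C5, by way of C7, and O3 stands two bonds away from C7, by way of C5. At the saddle point, C5, N6, C7 and O3 form a ring of four atoms. What is new in the product is an amino group on C5, which now bears N6, and a methoxy group on C7, which now bears O3.

On geometries from B3LYP-D3(BJ)/def2-SVP throughout: electronic energies in the gas phase, with barriers from the minimum at the reactant end of the path. This step's barrier reads 82.9 kcal/mol at M06-2X/def2-TZVP and 81.2 kcal/mol at ωB97M-V/def2-TZVP, a move by -1.7 kcal/mol. In its class, 107 steps computed alike, the same change comes to -2.1 kcal/mol in the median and to between -3.6 kcal/mol and -0.8 kcal/mol in eight of ten: this step lies inside that span. The barrier at ωB97M-V/def2-TZVP of a next step computed alike is estimated by its barrier at M06-2X/def2-TZVP with the class's median added, give or take 1.5 kcal/mol: the sum lay that near in eight of ten or more of the steps counted. 1.7 kcal/mol is this step's miss with nothing added, 0.4 kcal/mol its miss with the median added (82.9 kcal/mol gives 80.8 kcal/mol, against 81.2 kcal/mol at ωB97M-V/def2-TZVP); the second is within the allowance. This step belongs to the 107 steps counted.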